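`Br[C:7]#[N+:9][O-:1].FC(F)[C:5](C1CC1)=[O:3]`

What happens to this ring closure when the hydrogen on C7 is replaced by a bromo group?

Start with what stays the same. Both reactions use the same ketone, `[O:3]=[C:5](C(F)F)C1CC1`, with a difluoromethyl group and a cyclopropyl ring on its carbonyl carbon C5. In both, the new bonds are C7-O3 and O1-C5, and a five-membered ring closes. O3-C5 drops to a single bond, and C7-N9 drops from a triple to a double bond. The bromo reaction as drawn is `Br[C:7]#[N+:9][O-:1].FC(F)[C:5](C1CC1)=[O:3]>>FC(F)[C@@:5]1(C2CC2)[O:1][N:9]=[C:7](Br)[O:3]1`. The hydrogen member starts from `C#[N+][O-]` and the bromo member from `[O-][N+]#CBr`.

The one change sits directly on C7, an atom that gains a bond. Two questions are open. What does the change do to the barrier? And what do the two new bonds look like at each transition state?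

Now the energies. What follows is electronic energy at ωB97M-V/def2-TZVP on geometries from B3LYP-D3(BJ)/def2-SVP in the gas phase, with each barrier counted from the separated molecules, wherever nothing else is named. For this step, going from the hydrogen member to the bromo member lowers the barrier in electronic energy above the separated molecules at ωB97M-V/def2-TZVP//B3LYP-D3(BJ)/def2-SVP in the gas phase by 4.3 kcal/mol, from 15.0 kcal/mol to 10.7 kcal/mol.

Turn to the transition states. The bond orders are of Wiberg's kind, in the IAO basis, at B3LYP-D3(BJ)/def2-SVP. On the position along the path, the transition state is early in both members. The change sits on C7, and the bond to ask about next is C7-O3. How long is it beside O1-C5? In the calculation, C7-O3 at the transition state of the hydrogen member, 1.94 Å, is shorter than O1-C5, 2.16 Å. For the other member, C7-O3 at the transition state of the bromo member, 1.97 Å, is shorter than O1-C5, 2.13 Å. What about the O1-C5 distance from one member to the other, and the progress of the new bonds? Here the two members are about the same in the O1-C5 distance and the mean share of their change in bond order that the two forming bonds have made, all at the transition state.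

How evenly do the two bonds form? The hydrogen member has a synchronicity of 0.94 at the transition state of the hydrogen member, and the bromo member has a synchronicity of 0.99 at the transition state of the bromo member. Bond by bond, C7-O3 and O1-C5 are about equally far along at the transition state of the hydrogen member, and O1-C5 and C7-O3 are about equally far along at the transition state of the bromo member.

Where does each step end? Comparing the two products with their starting molecules, the reaction energy in electronic energy between the separate, relaxed molecules of the two sides at ωB97M-V/def2-TZVP//B3LYP-D3(BJ)/def2-SVP in the gas phase for the hydrogen member, -37.9 kcal/mol, is higher than that for the bromo member, -43.5 kcal/mol.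

One last look goes to the barrier, now from the method that supplied the geometries: the barrier in electronic energy above the separated molecules at B3LYP-D3(BJ)/def2-SVP in the gas phase for the bromo member, 8.5 kcal/mol, is lower than that for the hydrogen member, 12.6 kcal/mol.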